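Start with the groups at the reacting atoms. In `NC(=O)[CH2:4][CH2:3][CH2:1][OH:7]>>[O:7]=[CH2:1].[H][H].NC(=O)[CH:4]=[CH2:3]` the amide carbonyl carbon sits on C4, and the hydroxyl oxygen O7 sits on C1. In this step a hydrogen-hydrogen bond forms, a carbon-carbon bond breaks, a carbon-hydrogen bond breaks, a hydrogen-oxygen bond breaks, a carbon-carbon single bond becomes a double bond and a carbon-oxygen single bond becomes a double bond; the steps of its class, steps that start from one molecule, taken from two public data sets and computed anew, all share this pattern of bonds between the same elements. In the steps of one class the same bonds change and the same ones share an atom; the members have at most 8 non-hydrogen atoms.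

The reactant `NC(=O)[CH2:4][CH2:3][CH2:1][OH:7]` is a primary amide with a straight chain of methylene carbons ending in a hydroxyl group. C4 is the methylene carbon next to the carbonyl and carries H4 and a second hydrogen. C3 is the middle methylene. C1 is the methylene that bears O7, and O7 carries H7. One molecule goes in and three come out. C3-C1 breaks, which cuts the chain between the middle carbon and the carbon bearing oxygen. C4-H4 and O7-H7 break as well, and H4-H7 forms, joining a hydrogen from carbon to a hydrogen from oxygen. At the saddle point the reacting atoms H4, C4, C3, C1, O7 and H7 form a ring of six atoms. C4-C3 rises to a double bond and C1-O7 rises to a double bond. The products are acrylamide `[CH2:3]=[CH:4]C(N)=O`, whose C4 now bears the amide group and a single hydrogen, formaldehyde `C=O` and dihydrogen `[H][H]`.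

Electronic energies in the gas phase, barriers from the minimum at the reactant end of the path; both levels on geometries from B3LYP-D3(BJ)/def2-SVP. 84.0 kcal/mol at B3LYP/def2-SVP, 81.8 kcal/mol at B3LYP-D3(BJ)/def2-SVP: this step's barrier moves by -2.2 kcal/mol between the two. In its class, 42 steps computed alike, the same change comes to -1.5 kcal/mol in the median and to between -1.9 kcal/mol and -1.1 kcal/mol in eight of ten: this step lies under the lower end of that span. The barrier at B3LYP-D3(BJ)/def2-SVP of a next step computed alike is estimated by its barrier at B3LYP/def2-SVP with the class's median added, give or take 0.4 kcal/mol: of the steps counted, eight of ten or more bear that out. If nothing is added, this step's barrier at B3LYP/def2-SVP is 2.2 kcal/mol off the one at B3LYP-D3(BJ)/def2-SVP; with the median added the sum reads 82.5 kcal/mol and misses by 0.7 kcal/mol: outside the allowance. The 42 steps counted include this step.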